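`c1ccc([C:5]#[N+:3][S-:8])cc1.CC(C)C[C:6]#[CH:1]`

Student: What happens, bond by bond, when these two molecules react?

Tutor: Two bonds have to be made, C5-C1 and S8-C6, in `c1ccc([C:5]#[N+:3][S-:8])cc1.CC(C)C[C:6]#[CH:1]>>CC(C)C[c:6]1[s:8][n:3][c:5](-c2ccccc2)[cH:1]1`. None has to be broken outright as drawn. Let us read the drawing atom by atom. On the left stands a chain of three atoms, C5, N3 and S8, with a phenyl group on C5, a triple bond from C5 to N3, a formal plus charge on N3 and a formal minus charge on S8. Beside it stands a terminal alkyne: C1 carries the hydrogen, C6 carries the isobutyl group, and a triple bond joins the two. C5 and C1 are the atoms that meet at one end, S8 and C6 at the other. On the right, S8 is bonded to C6, N3 to S8, C5 to N3, C1 to C5 and C6 to C1, so a ring closes through those atoms. The ring in the product has five members and carries the phenyl group and the isobutyl group, and both formal charges are gone.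

As drawn, from left to right, this step is a 1,3-dipolar cycloaddition of a nitrile sulfide to an alkyne.

What stays open is for the calculation to answer, and each matter comes up as a question when the path reaches it. For all the numbers ahead, energies are given in electronic energy at B3LYP-D3(BJ)/def2-SVP in the gas phase and a barrier is counted from the complex of the two partners, unless something else is named. For the bonds, the charges are IAO charges and the bond orders are of Wiberg's kind, in the IAO basis.

Now follow the atoms from the reactant end. Where does the transition state lie? 21% of the stretch of the path in which the bonds change lies before the transition state. Look there at C5-C1 and S8-C6: once 21% of the stretch of the path in which the bonds change lies behind, the electronic energy at B3LYP-D3(BJ)/def2-SVP in the gas phase has come to 13.7 kcal/mol above the complex of the two partners; C5-C1 measures 2.25 Å (bond order 0.25), S8-C6 measures 2.82 Å (0.20).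

How high is the climb? Computed, the climb is a barrier that comes to 13.7 kcal/mol above the complex of the two partners, in electronic energy at B3LYP-D3(BJ)/def2-SVP in the gas phase. Beside it stands a barrier that comes to 16.7 kcal/mol above the complex of the two partners, in electronic energy at ωB97M-V/def2-TZVP//B3LYP-D3(BJ)/def2-SVP in the gas phase.

How far have the two forming bonds come at the transition state, as a share of their change? At the transition state the two forming bonds stand, on average, at 19% of their change in bond order; under 40% counts as early and over 60% as late, so it is early; the per cent of the stretch measures something else, the place on the way. Along the path the bonds change in one stage.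

Keep watching C5-C1 and S8-C6, the new links of the ring: once 97% of the stretch of the path in which the bonds change lies behind, the electronic energy at B3LYP-D3(BJ)/def2-SVP in the gas phase has come to 56.6 kcal/mol below the complex of the two partners; C5-C1 measures 1.47 Å (bond order 1.18), S8-C6 measures 1.89 Å (1.08).

At 97% of that stretch the path is not yet at its end: the energy there lies 17.1 kcal/mol above the minimum at the product end of the path. The calculation gives a reaction energy that comes to -73.7 kcal/mol between the minima at the two ends of the path, in electronic energy at B3LYP-D3(BJ)/def2-SVP in the gas phase.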